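Follow the reaction of the sulfide `CSC` with the alkyl halide `O=[N+]([O-])c1ccc(CCl)cc1` along its path, and state where its transition state lies and how high it stands. Drawn with labels on the reacting atoms, the reaction is `C[S:4]C.O=[N+]([O-])c1ccc([CH2:3][Cl:9])cc1>>C[S+:4](C)[CH2:3]c1ccc([N+](=O)[O-])cc1.[Cl-:9]`. As drawn, from left to right, this step is a bimolecular alkylation of a sulfide by an alkyl halide to a sulfonium salt.

At the reactant end of the path, S4 is a sulfur atom bonded to two methyl groups, and it carries no formal charge. C3 is a methylene carbon with two hydrogens, bonded to the six-membered ring and to Cl9. The nitro group stands on the same ring, para to C3, and it appears unchanged on both sides of the arrow, as do the two methyl groups on S4. Both species on this side are neutral overall. On the other side of the arrow, S4 has three carbon neighbours and a formal positive charge, C3 holds S4 in the place of Cl9, and Cl9 stands alone as chloride with a formal negative charge. One bond forms, S4-C3, and one breaks, C3-Cl9. Everything else in the two molecules stays as drawn.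

To follow these bonds along the path, energies and bond orders are needed. Barriers are counted from the complex of the two partners; the geometries were optimised in that medium too; unless something else is named they are given in electronic energy, in a conductor-like polarizable continuum model of acetonitrile, at B3LYP-D3(BJ)/ma-def2-SVP (with p functions on hydrogen). Bond orders are Wiberg bond orders in the IAO basis.

The atoms to look at are S4, C3 and Cl9, in the stretch of the path where the two bonds change. 24% into the stretch of the path in which the bonds change, the electronic energy at B3LYP-D3(BJ)/ma-def2-SVP (with p functions on hydrogen) in a conductor-like polarizable continuum model of acetonitrile stands at 9.1 kcal/mol above the complex of the two partners; S4-C3 is 2.79 Å long (bond order 0.14), C3-Cl9 is 2.18 Å long (0.64).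

Where does the transition state lie? The transition state comes at 46% of the stretch of the path in which the bonds change. And what do the bond changes at S4-C3 and C3-Cl9 say of its position? Judged by how far the bond changes have come, the transition state is central. How high does the transition state stand? The calculation gives a barrier in electronic energy above the complex of the two partners at B3LYP-D3(BJ)/ma-def2-SVP (with p functions on hydrogen) in a conductor-like polarizable continuum model of acetonitrile that comes to 11.6 kcal/mol. Beside it stands a barrier in electronic energy above the complex of the two partners at ωB97M-V/def2-TZVP//B3LYP-D3(BJ)/ma-def2-SVP (with p functions on hydrogen) in a conductor-like polarizable continuum model of acetonitrile that comes to 21.6 kcal/mol. Along the path the bonds change in one stage.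

Past the transition state, the bonds to read again are S4-C3 and C3-Cl9. 72% into the stretch of the path in which the bonds change, the electronic energy at B3LYP-D3(BJ)/ma-def2-SVP (with p functions on hydrogen) in a conductor-like polarizable continuum model of acetonitrile stands at 7.9 kcal/mol above the complex of the two partners; S4-C3 is 2.28 Å long (bond order 0.62), C3-Cl9 is 2.71 Å long (0.14). The point at 72% of that stretch is not the path's end: its energy stands 16.4 kcal/mol above the minimum at the product end of the path. For the whole step, the calculation finds a reaction energy of -8.5 kcal/mol in electronic energy between the minima at the two ends of the path at B3LYP-D3(BJ)/ma-def2-SVP (with p functions on hydrogen) in a conductor-like polarizable continuum model of acetonitrile.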